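`C/[CH:9]=[CH:8]\[C:7](C)=[CH:5]/N`

One bond has to be made: C5-C9 forms and joins the two ends of the carbon chain. No bond is broken outright. In the drawn structures C7-C5 drops to a single bond, C8-C9 drops to a single bond, and C7-C8 rises to a double bond. The labelled reaction is `C/[CH:9]=[CH:8]\[C:7](C)=[CH:5]/N>>C[CH:9]1[CH:8]=[C:7](C)[CH:5]1N`.

The starting molecule `C/[CH:9]=[CH:8]\[C:7](C)=[CH:5]/N` is an open chain that runs C5, C7, C8, C9. C5 carries the amino group, C7 carries a methyl group, and C9 carries the other methyl group. The product `C[CH:9]1[CH:8]=[C:7](C)[CH:5]1N` is a ring of four carbon atoms with one double bond in it, and the same three groups stand on the same three atoms.

The reacting atoms form a ring of four atoms at the transition state, and these are the four labelled carbons. Three things are open. How does the distance between C5 and C9 stand at points along the way, and what does each point cost in energy? Where on the path does the transition state lie? How high is the barrier?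

Two conventions are needed to follow the path. For the bonding, the bond orders are of Wiberg's kind, in the IAO basis. For the energies, what follows is electronic energy at B3LYP-D3(BJ)/def2-SVP in the gas phase wherever nothing else is named, with each barrier counted from the minimum at the reactant end of the path.

Does the path pause anywhere between the open chain and the ring? In the calculation, the path has a single stage.

The place to look is the gap between the two chain ends, C5 with its amino group and C9 with its methyl group. Near the reactant end of the stretch, at 5% of the stretch of the path in which the bonds change the electronic energy at B3LYP-D3(BJ)/def2-SVP in the gas phase is 32.3 kcal/mol above the minimum at the reactant end of the path, with C5-C9 at 2.72 Å (bond order 0.11).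

What to look at next is the point where the new bond stands midway between absent and made. According to the computed bond orders, C5-C9 is half changed at 51% of the stretch of the path in which the bonds change.

Where is the top of the path, then? Along the same stretch, the transition state comes at 50% of that stretch. As a verdict on its position, judged by how far the bond changes have come, the transition state is central.

Beyond the top the same pair of atoms is still the thing to watch, now on the product side. There, at 74% of the stretch of the path in which the bonds change the electronic energy at B3LYP-D3(BJ)/def2-SVP in the gas phase is 45.5 kcal/mol above the minimum at the reactant end of the path, with C5-C9 at 2.05 Å (bond order 0.73).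

There remains the height of the top itself, the energy that the open chain must find to close the ring. The path's own level yields a barrier in electronic energy above the minimum at the reactant end of the path at B3LYP-D3(BJ)/def2-SVP in the gas phase that comes to 54.5 kcal/mol. On the same geometries, the second level returns a barrier in electronic energy above the minimum at the reactant end of the path at ωB97M-V/def2-TZVP//B3LYP-D3(BJ)/def2-SVP in the gas phase that comes to 57.4 kcal/mol.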